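`C1COC([C@H:9]2[O:3][O:7][O:4][CH2:1]2)O1>>[O:4]=[CH2:1].C1COC(/[CH:9]=[O+:3]\[O-:7])O1`

As drawn, this is a five-membered ring of three oxygens in a row and two carbons, one ring carbon bearing a dioxolane ring. The ring splits into formaldehyde and a carbonyl oxide: C9-C1 breaks and O7-O4 breaks. Of the three ring oxygens, is it the middle one whose charge turns negative by the largest amount on the way to the transition state?

The starting ring is `C1COC([C@H:9]2[O:3][O:7][O:4][CH2:1]2)O1`; the fragments are formaldehyde `[O:4]=[CH2:1]` and the carbonyl oxide `C1COC(/[CH:9]=[O+:3]\[O-:7])O1`. For these two fragments, the product end of the path is one complex in which the product molecules lie side by side.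

The IAO charges on the labelled atoms, at B3LYP-D3(BJ)/def2-SVP, in e, each at the reactant end of the path, at the transition state and at the product end: C9 0.07, 0.08, 0.13; O3 -0.20, 0.02, 0.06; O7 -0.05, -0.24, -0.43; O4 -0.20, -0.35, -0.35; C1 -0.06, 0.02, 0.15. O7 is the middle oxygen of the chain of three, and the largest shift toward negative charge among the labelled atoms on the way to the transition state is O7's: 0.19 e. Its neighbour O3 is the ring oxygen bonded to the carbon that holds the dioxolane ring, and on the way to the transition state O3 has become more positive by 0.22 e: the largest such shift among the labelled atoms. O3 is no end of O7-O4 but sits next to it, joined directly to O7. By the transition state the larger part of the shift in charge on the labelled atoms has taken place.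

Again reactant end, transition state, product end of the path: the Wiberg orders (IAO basis, at B3LYP-D3(BJ)/def2-SVP) of the bonds that change: C9-C1 0.95, 0.48, 0.00; O7-O4 0.97, 0.31, 0.00; C9-O3 0.96, 1.20, 1.52; O4-C1 0.97, 1.53, 1.98. O7-O4 is the oxygen-oxygen bond on the methylene side of the ring, C9-C1 is the bond between the two ring carbons, and of the bonds that form or break, O7-O4, which breaks, has come furthest at the transition state, 69% of its change in bond order, and C9-C1, which breaks, least, 50%. Over the bonds that form or break (C9-C1 and O7-O4), and not over those that only change their order, the synchronicity at the transition state comes to 0.84; at 1 all of them would have gone through the same share of their change in bond order. For opening the trioxolane ring into formaldehyde and the carbonyl oxide, the calculation gives a barrier in electronic energy above the reactant at its lowest located minimum at ωB97M-V/def2-TZVP//B3LYP-D3(BJ)/def2-SVP in the gas phase that comes to 29.3 kcal/mol. ωB97M-V/def2-TZVP puts the barriers of this class too high, and here B3LYP-D3(BJ)/def2-SVP happens to be the better guide: in the gas phase it gives this step an electronic barrier of 19.7 kcal/mol above the reactant at its lowest located minimum.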